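Three amino groups sit on the two alkene carbons of the reacting unit, and an imine carbon sits right beside them, as the drawn step shows: `[H]/N=[C:1](/C)[C:9](=[C:6](N)N)[NH2:2]>>[H]/N=[C:1](/C)[C:6](N)(N)[C-:9]=[NH2+:2]`. A class means here the same pattern of bonds that form, break or change their order, between the same elements; its members are steps of two public data sets, computed anew. The reactant `[H]/N=[C:1](/C)[C:9]([NH2:2])=[C:6](N)N` is built on the carbon-carbon double bond C9-C6, with all four of its positions taken: C6 holds two amino groups, while C9 holds the amino nitrogen N2 and the imine carbon C1. C1 carries a methyl group and a double bond to a nitrogen that bears one hydrogen. N2 bears two hydrogens, and no hydrogen sits on C1, C6 or C9. The molecule is an open chain of four carbons and four nitrogens, neutral, with no formal charge on any atom. Four bonds change in the drawing. The C9-C1 bond breaks and the C6-C1 bond forms, so C1, with its methyl group and its imine nitrogen, shifts as a unit from one alkene carbon to its neighbour. C9-C6 drops to a single bond, and C9-N2 rises to a double bond. At the saddle point C1, C6 and C9 form a ring of three atoms, and C9-N2 lies outside that ring. In the product `[H]/N=[C:1](/C)[C:6](N)(N)[C-:9]=[NH2+:2]`, C6 now bears four single bonds, to its two amino groups, to C1 and to C9. C9 bears a formal negative charge and has two partners, C6 and N2, while N2 bears a formal positive charge. Barriers from the minimum at the reactant end of the path, in electronic energy, in the gas phase, on geometries optimised at B3LYP-D3(BJ)/def2-SVP. Between M06-2X/def2-TZVP and ωB97M-V/def2-TZVP this step's barrier moves by -0.6 kcal/mol: from 61.7 kcal/mol to 61.1 kcal/mol. The 116 steps of its class computed alike show -0.3 kcal/mol in the median for that change, eight of ten between -1.1 kcal/mol and +0.6 kcal/mol: this step lies inside that span. The class's median move, -0.3 kcal/mol, is small: what counts on a next step of this class computed alike is the allowance: the barrier at M06-2X/def2-TZVP with the median added came within 0.9 kcal/mol of the barrier at ωB97M-V/def2-TZVP in eight of ten or more of these steps. This step's own sum, 61.4 kcal/mol, misses its barrier at ωB97M-V/def2-TZVP by 0.3 kcal/mol: within the allowance; taken as it is, the barrier at M06-2X/def2-TZVP misses that at ωB97M-V/def2-TZVP by 0.6 kcal/mol; this step is itself among the 116 steps counted.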